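How high is the barrier of this step, given that one saddle point can be quoted as so many different numbers?

Let us go slowly and start with the drawing: `COC(OC)c1ccc[c:3]([N+:8]#[C-:7])c1>>COC(OC)c1ccc[c:3]([C:7]#[N:8])c1`. On the left, the ring carbon C3 carries N8, and N8 carries the terminal carbon C7, with a formal positive charge on N8 and a formal negative charge on C7. A dimethyl acetal group sits on the ring, meta to C3. On the right, C3 carries C7 and C7 carries N8, so the C3-C7 bond forms and the C3-N8 bond breaks.

As drawn, from left to right, this step is a rearrangement of an isocyanide to a nitrile.

The forecaster pictured C3, C7 and N8 all partially bonded in one tight cyclic arrangement. The forecaster reasoned that the cost would lie in bending the linear arrangement around N8 and in weakening the C3-N8 bond. It expected the acetal group to shift the barrier very little. The forecaster argued that the ring should donate a little electron density to C3 as the nitrogen departs. For the energy of the whole step, the forecaster expected a clearly negative value because the formal charge separation would disappear. It also expected the triple bond to be stronger in the cyano arrangement, and the new bond at C3 to be stronger than the one broken.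

Now to your question. Energies are given in electronic energy at ωB97M-V/def2-TZVP//B3LYP-D3(BJ)/def2-SVP in the gas phase, unless something else is named, and a barrier is counted from the reactant at its lowest located minimum.

For this step the calculation finds a barrier in electronic energy above the reactant at its lowest located minimum at ωB97M-V/def2-TZVP//B3LYP-D3(BJ)/def2-SVP in the gas phase that comes to 37.1 kcal/mol. The blind forecast of 38.0 kcal/mol for the barrier in electronic energy above the reactant at its lowest located minimum at ωB97M-V/def2-TZVP//B3LYP-D3(BJ)/def2-SVP in the gas phase was 0.9 kcal/mol too high, which counts as a hit.

That is the bare electronic value, so let us climb the ladder of energies one rung at a time. Zero-point energy is the vibrational energy that a molecule keeps even at absolute zero. With that term in place, the step shows a barrier in electronic energy with zero-point energy above the reactant at its lowest located minimum at ωB97M-V/def2-TZVP//B3LYP-D3(BJ)/def2-SVP in the gas phase that comes to 35.5 kcal/mol. Next comes a barrier in enthalpy above the reactant at its lowest located minimum at ωB97M-V/def2-TZVP//B3LYP-D3(BJ)/def2-SVP in the gas phase that comes to 35.4 kcal/mol. The following rung holds a barrier in free energy (harmonic, 1 atm) above the reactant at its lowest located minimum at ωB97M-V/def2-TZVP//B3LYP-D3(BJ)/def2-SVP in the gas phase that comes to 35.6 kcal/mol. The treatment of the low modes brings a barrier in free energy (low modes after Grimme, 1 atm) above the reactant at its lowest located minimum at ωB97M-V/def2-TZVP//B3LYP-D3(BJ)/def2-SVP in the gas phase that comes to 35.6 kcal/mol. The standard state then gives a barrier in free energy (harmonic, 1 M) above the reactant at its lowest located minimum at ωB97M-V/def2-TZVP//B3LYP-D3(BJ)/def2-SVP in the gas phase that comes to 35.6 kcal/mol. The last rung carries a barrier in free energy (low modes after Grimme, 1 M) above the reactant at its lowest located minimum at ωB97M-V/def2-TZVP//B3LYP-D3(BJ)/def2-SVP in the gas phase that comes to 35.6 kcal/mol.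

Now change the method and leave the structures alone. Keeping the structures of the saddle point and of the minima on both sides as B3LYP-D3(BJ)/def2-SVP gave them, the barrier in electronic energy above the reactant at its lowest located minimum in the gas phase is 42.1 kcal/mol at B3LYP-D3(BJ)/def2-SVP, 39.3 kcal/mol at B3LYP-D3(BJ)/def2-TZVP, 37.9 kcal/mol at PBE0-D3(BJ)/def2-TZVP, 38.4 kcal/mol at ωB97X-D/6-311+G(d,p) and 37.1 kcal/mol at ωB97M-V/def2-TZVP.

Each of these can also be set against the method that supplied the geometries. To begin with, in electronic energy in the gas phase, the change from B3LYP-D3(BJ)/def2-SVP to B3LYP-D3(BJ)/def2-TZVP//B3LYP-D3(BJ)/def2-SVP lowers the barrier, counted from the reactant at its lowest located minimum, by 2.8 kcal/mol. Next, in electronic energy in the gas phase, the change from B3LYP-D3(BJ)/def2-SVP to PBE0-D3(BJ)/def2-TZVP//B3LYP-D3(BJ)/def2-SVP lowers the barrier, counted from the reactant at its lowest located minimum, by 4.2 kcal/mol. And in electronic energy in the gas phase, the change from B3LYP-D3(BJ)/def2-SVP to ωB97X-D/6-311+G(d,p)//B3LYP-D3(BJ)/def2-SVP lowers the barrier, counted from the reactant at its lowest located minimum, by 3.8 kcal/mol.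

That leaves the place where the step leads, the nitrile. The calculation gives the step a reaction energy in electronic energy between the minima at the two ends of the path at ωB97M-V/def2-TZVP//B3LYP-D3(BJ)/def2-SVP in the gas phase that comes to -19.7 kcal/mol. Beside it stands a reaction energy in electronic energy between the minima at the two ends of the path at B3LYP-D3(BJ)/def2-SVP in the gas phase that comes to -19.3 kcal/mol. A third figure is a reaction energy in electronic energy between the separate, relaxed molecules of the two sides at ωB97M-V/def2-TZVP//B3LYP-D3(BJ)/def2-SVP in the gas phase that comes to -19.7 kcal/mol. The blind forecast of -22.0 kcal/mol for the reaction energy in electronic energy between the separate, relaxed molecules of the two sides at ωB97M-V/def2-TZVP//B3LYP-D3(BJ)/def2-SVP in the gas phase was 2.3 kcal/mol too low.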